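`N#C[c:6]1[cH:5][cH:9]o[cH:1]1.N/C(=[O+]\[B-](F)(F)F)[CH:4]=[CH2:7]`

Two new bonds have to be made, C9-C7 and C1-C4, and the reaction as drawn is `N#C[c:6]1[cH:5][cH:9]o[cH:1]1.N/C(=[O+]\[B-](F)(F)F)[CH:4]=[CH2:7]>>N#C[C:6]1=[CH:5][C@H:9]2O[C@@H:1]1[C@H:4](/C(N)=[O+]/[B-](F)(F)F)[CH2:7]2`. Nothing has to break outright. What changes beyond those two new bonds is bond order. C5-C6 rises to a double bond. C9-C5 drops to a single bond, C6-C1 drops to a single bond, and C7-C4 drops to a single bond.

Take the partners one at a time. One is `N#C[c:6]1[cH:5][cH:9]o[cH:1]1`, a furan with a cyano group on C6. Its five-membered ring runs from C6 to C5, on to C9, through the oxygen to C1 and back to C6, so C9 and C1 are the two carbons joined to the oxygen. Each of them carries one hydrogen. C5 stands between C6 and C9 and carries a hydrogen as well. The other partner is `[CH2:7]=[CH:4]/C(N)=[O+]/[B-](F)(F)F`, an acrylamide whose carbonyl oxygen is bound to boron trifluoride. As drawn, that oxygen has a formal plus charge and the boron a formal minus charge. C4 is the alkene carbon that holds the amide carbon, and C7 is the methylene end.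

Reading the labels across, the methylene end C7 joins C9, and C4 joins C1. The alkene thus bridges the two oxygen-bearing carbons of the furan. The product is `N#C[C:6]1=[CH:5][C@@H:9]2[CH2:7][C@@H:4](/C(N)=[O+]/[B-](F)(F)F)[C@H:1]1O2`. In it C1, C6, C5, C9, C7 and C4 make a carbon ring of six, with the oxygen as a one-atom bridge between C1 and C9. The cyano group stays on C6, and the amide group with its boron stays on C4. C7 is now a methylene group between C4 and C9. The one carbon-carbon double bond in the product is C5-C6.

The transition state treated here is the exo one, with the amide carbonyl group s-cis to the C7-C4 double bond and with boron anti, and at it the reacting atoms form a ring of six atoms.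

No structure was relaxed in a solvent: each number there rests on single points at the gas-phase geometries and is set against the gas phase; energies are electronic, at B3LYP-D3(BJ)/def2-SVP, the barrier counted from the complex of the two partners; 0.5 kcal/mol or less counts as about the same. The calculation finds a barrier of 25.9 kcal/mol in the gas phase. In the conductor-like model acetonitrile lowers the barrier by 6.8 kcal/mol and toluene lowers it by 3.6 kcal/mol. In SMD acetonitrile lowers the barrier by 7.9 kcal/mol and toluene lowers it by 3.7 kcal/mol. Between the conductor-like model and SMD the barrier differs most for acetonitrile: by 1.1 kcal/mol, SMD's being the lower. The charges are IAO charges. The labelled atoms are C1, C5, C6 and C9 of the furan ring and C4 and C7 of the alkene; C9-C7 and C1-C4 form at them, C5-C6 rises to a double bond, and C9-C5, C6-C1 and C7-C4 each drop to a single bond. Signs aside, the labelled atoms bear about as much charge at the transition state as at the reactant end of the path: within 0.10 e. Take the 8,461 steps computed alike whose labelled atoms bear about as much charge, signs aside, at the transition state, within 0.10 e: in every 100 of them acetonitrile in the conductor-like model lowers the barrier in 54, leaves it about the same in 33 and raises it in 13; this step is among the 54 with the lower barrier; in SMD acetonitrile lowers this step's barrier.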